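`C[CH:9](C#N)[C:7]#[N:3]`

Let us start with the bonds. C9-C7 breaks, and C9-N3 forms. That is the whole list, so you can see what the step does: in `C[CH:9](C#N)[C:7]#[N:3]` the carbon C9 carries a methyl group, a hydrogen and two cyano groups, and one of those cyano groups, the one made of C7 and N3, lets go of C9 at its carbon end and takes hold again at its nitrogen end. The other cyano group stays as it is drawn. What do you get? You get `C[C@@H:9](C#N)[N+:3]#[C-:7]`, where N3 is drawn with a positive formal charge and C7, now at the end of the chain, with a negative one. The triple bond between C7 and N3 is drawn triple on both sides of the arrow.

Now you need an energy, and an energy needs a convention. Here it is: barriers are counted from the minimum at the reactant end of the path; unless something else is named they are given in electronic energy, in the gas phase, at B3LYP-D3(BJ)/def2-SVP. That level is also where the geometries come from; the saddle point and the minima on either side of it were optimised there, and every other level you are about to meet is a single point on those same structures.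

Two questions are open. How high is the barrier for turning the cyano group round? And how does that number differ when you ask another level?

Take the barriers one after another. For the geometry's own level the calculation finds a barrier of 63.0 kcal/mol in electronic energy above the minimum at the reactant end of the path at B3LYP-D3(BJ)/def2-SVP in the gas phase. Next in the list stands a barrier of 63.4 kcal/mol in electronic energy above the minimum at the reactant end of the path at B3LYP/def2-SVP//B3LYP-D3(BJ)/def2-SVP in the gas phase. Then comes a barrier of 59.2 kcal/mol in electronic energy above the minimum at the reactant end of the path at M06-2X/def2-TZVP//B3LYP-D3(BJ)/def2-SVP in the gas phase. The fourth entry is a barrier of 58.2 kcal/mol in electronic energy above the minimum at the reactant end of the path at ωB97M-V/def2-TZVP//B3LYP-D3(BJ)/def2-SVP in the gas phase.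

And the energy of the step as a whole? Between the two minima, the geometry's own level has a reaction energy in electronic energy between the minima at the two ends of the path at B3LYP-D3(BJ)/def2-SVP in the gas phase that comes to 19.8 kcal/mol. The next single point yields a reaction energy in electronic energy between the minima at the two ends of the path at B3LYP/def2-SVP//B3LYP-D3(BJ)/def2-SVP in the gas phase that comes to 20.0 kcal/mol. After it you have a reaction energy in electronic energy between the minima at the two ends of the path at M06-2X/def2-TZVP//B3LYP-D3(BJ)/def2-SVP in the gas phase that comes to 19.7 kcal/mol. The list closes with a reaction energy in electronic energy between the minima at the two ends of the path at ωB97M-V/def2-TZVP//B3LYP-D3(BJ)/def2-SVP in the gas phase that comes to 19.9 kcal/mol.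

Now back to the barrier, and to the shifts, in the same order of levels. Set against B3LYP-D3(BJ)/def2-SVP, B3LYP/def2-SVP//B3LYP-D3(BJ)/def2-SVP moves the barrier, counted from the minimum at the reactant end of the path, by 0.4 kcal/mol, which counts as about the same, both in electronic energy in the gas phase. Set against B3LYP-D3(BJ)/def2-SVP, M06-2X/def2-TZVP//B3LYP-D3(BJ)/def2-SVP lowers the barrier, counted from the minimum at the reactant end of the path, by 3.9 kcal/mol, both in electronic energy in the gas phase. Set against B3LYP-D3(BJ)/def2-SVP, ωB97M-V/def2-TZVP//B3LYP-D3(BJ)/def2-SVP lowers the barrier, counted from the minimum at the reactant end of the path, by 4.8 kcal/mol, both in electronic energy in the gas phase.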